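What does this step do to the isopropyl urea, and how high is its barrier? Start with the drawing, `CNC(=O)[NH:4][CH:6](C)[CH3:1]>>CNC(=O)/[NH+:4]=[C-:6]/C.[CH4:1]`, where N4 carries one hydrogen and the urea carbonyl group, and its neighbour C6 carries H6 and two methyl groups, one of which is C1. What changes in this step is this: a carbon-hydrogen bond forms, a carbon-carbon bond breaks, a carbon-hydrogen bond breaks and a carbon-nitrogen single bond becomes a double bond; the class of this step holds steps that start from one molecule, taken from two public data sets and computed anew, that share one pattern of such changes with it. The class takes in which changing bonds share an atom and leaves out all else in a structure; in size the members go up to 10 non-hydrogen atoms. The reactant is a urea: its carbonyl carbon bears N4 on one side and, on the other, a second nitrogen with a methyl group and a hydrogen. The isopropyl group is attached to N4 through C6. The step gives two species from this one molecule. At C6, both C6-C1 and C6-H6 break, and the new bond C1-H6 forms in the same step. C1 and H6 leave as methane, `[CH4:1]`. C6-N4 rises to a double bond. In the other product, `C/[C-:6]=[NH+:4]/C(=O)NC`, C6 bears one methyl group and a formal negative charge, while N4 bears a hydrogen, the carbonyl group and a formal positive charge. At the saddle point, C1, H6 and C6 form a ring of three atoms, and N4 lies outside it. Gas phase, electronic energies, barriers from the minimum at the reactant end of the path; the geometries come from B3LYP-D3(BJ)/def2-SVP. This step's barrier reads 77.6 kcal/mol at B3LYP-D3(BJ)/def2-SVP and 83.4 kcal/mol at ωB97M-V/def2-TZVP, a move by +5.8 kcal/mol. Among the 94 steps of its class computed alike the median move is +5.3 kcal/mol; between +0.8 kcal/mol and +9.3 kcal/mol lie eight of ten: this step lies inside that span. For a next step of this class computed alike, add the class's median to its barrier at B3LYP-D3(BJ)/def2-SVP and allow 4.5 kcal/mol either way for the barrier at ωB97M-V/def2-TZVP: the sum lay that near in eight of ten or more of the steps counted. Taken as it is, this step's barrier at B3LYP-D3(BJ)/def2-SVP misses the one at ωB97M-V/def2-TZVP by 5.8 kcal/mol; with the median added it reads 82.9 kcal/mol and misses by 0.5 kcal/mol: within the allowance. The 94 steps counted include this step.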